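A: Begin with what the forecaster could see: the drawn reactant `CC(C)[C:1]([O:5][CH2:7][CH:9]=[CH2:6])=[CH2:2]`, the drawn product `CC(C)[C:1](=[O:5])[CH2:2][CH2:6][CH:9]=[CH2:7]`, the list of bonds that change, and the chair ring of six reacting atoms. It saw no energy, no length and no bond order.

B: Read the drawing for me.

A: C1 carries the isopropyl group and is joined to O5 and to the methylene C2. O5 is joined to C7, C7 to C9, and C9 to the terminal methylene C6. C2-C6 forms. O5-C7 breaks. In the product C1 is a ketone carbon, and the terminal alkene sits between C9 and C7.

B: How did the forecaster get from there to a barrier?

A: The forecaster reasoned that the parent rearrangement without a substituent would set the scale. It thought that an alkyl group on C1 would steady the oxygen end as the carbon-oxygen bond loosens, and that it would also steady the emerging carbonyl. The forecaster concluded that the barrier should therefore come out somewhat under that of the parent.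

B: And the geometry?

A: The forecaster expected the carbon-oxygen bond to be stretched considerably while the new carbon-carbon contact would still be long. It reasoned that both partial bonds would stand roughly midway between their values on the two sides, so the transition state should be central.

B: Then the calculation. Start with the forming bond.

A: The optimised saddle point has C2-C6 at 2.35 Å at the transition state, against C2-C6 at 1.54 Å at the product end of the path. The blind forecast of 2.28 Å for C2-C6 at the transition state was 0.07 Å too short, which counts as a hit.

B: The breaking bond next.

A: That bond starts with O5-C7 at 1.42 Å at the reactant end of the path, and the saddle point has O5-C7 at 1.89 Å at the transition state. For this distance, the forecast of 1.93 Å for O5-C7 was 0.04 Å too long, which counts as a hit.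

B: Lengths are one gauge. What do the bond orders say, and by which definition?

A: On the definition, charges are IAO charges and bond orders are Wiberg bond orders in the IAO basis, at B3LYP-D3(BJ)/def2-SVP. The two partial bonds come with a C2-C6 bond order of 0.31 at the transition state and an O5-C7 bond order of 0.46.

B: How far along is each?

A: C2-C6 has made 31% of its change in bond order, and O5-C7 has made 51% of its change in bond order. On average the two forming and breaking bonds stand at 41% of their change in bond order.

B: So where on the path does the saddle point lie?

A: The blind forecast that the transition state would be central holds: the transition state is central.

B: The other four bonds of the ring?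

A: On the enol ether side the calculation finds a C1-O5 bond order of 1.34 at the transition state and a C2-C1 bond order of 1.50. On the allyl side there are a C7-C9 bond order of 1.36 and a C9-C6 bond order of 1.56.

B: Does oxygen pick up charge?

A: O5 goes from a charge of -0.34 e on O5 at the reactant end of the path to a charge of -0.43 e on O5 at the transition state.

B: Now energies. State the convention.

A: Throughout, energies are given in enthalpy at ωB97M-V/def2-TZVP//B3LYP-D3(BJ)/def2-SVP in the gas phase, unless something else is named, and a barrier is counted from the reactant at its lowest located minimum. The step as a whole has a reaction energy of -20.2 kcal/mol in enthalpy between the separate, relaxed molecules of the two sides at ωB97M-V/def2-TZVP//B3LYP-D3(BJ)/def2-SVP in the gas phase.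

B: Does a polar medium touch the barrier?

A: In the continuum treatment, going from the gas phase to the SMD (solvation model based on density) continuum model of acetonitrile at B3LYP-D3(BJ)/def2-SVP, in electronic energy, lowers the barrier, counted from the reactant at its lowest located minimum, by 1.1 kcal/mol.

B: And the barrier itself?

A: The climb to the chair saddle point is a 31.6 kcal/mol barrier in enthalpy above the reactant at its lowest located minimum at ωB97M-V/def2-TZVP//B3LYP-D3(BJ)/def2-SVP in the gas phase. Against that figure, the blind forecast of 28.5 kcal/mol for the barrier in enthalpy above the reactant at its lowest located minimum at ωB97M-V/def2-TZVP//B3LYP-D3(BJ)/def2-SVP in the gas phase was 3.1 kcal/mol too low.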